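The bonds to be made and broken are read from `C=[C:6](N)[C:3]([OH:7])=[C:2](C)C>>[H]/[O+:7]=[C-:3]/[C:2](C)(C)[C:6](=C)N`: C6-C2 forms and C3-C6 breaks. A carbon-carbon bond forms, a carbon-carbon bond breaks, a carbon-oxygen single bond becomes a double bond and a carbon-carbon double bond becomes a single bond: this step and the other members of its class, steps that start from one molecule, taken from a public data set and computed anew, share this pattern of bonds. For the class it counts which bonds change and which of them share an atom, nothing else in the molecule; no member has more than 10 non-hydrogen atoms. The reactant `C=[C:6](N)[C:3]([OH:7])=[C:2](C)C` is an open-chain diene that carries a hydroxyl group and an amino group. Its chain runs from a methylene end through C6 and C3 to C2. C6 bears the amino group and is joined to the methylene end by a double bond. C3 bears the hydroxyl group, whose oxygen is O7, and is joined to C2 by the other double bond. C2 bears two methyl groups. A single bond links C3 to C6, and this is the bond that is lost. C3-O7 rises to a double bond, and C3-C2 drops to a single bond. At the saddle point C2, C3 and C6 form a three-membered ring, with O7 outside it. The product `[H]/[O+:7]=[C-:3]/[C:2](C)(C)[C:6](=C)N` is an isomer of the reactant. Its new C6-C2 bond makes C2 a quaternary carbon, bonded to two methyl groups, C3 and C6. C3 now bears only O7 and C2 and is drawn with a formal negative charge, while O7 bears a hydrogen and a formal positive charge. Geometries from B3LYP-D3(BJ)/def2-SVP; on them electronic energies in the gas phase, barriers from the minimum at the reactant end of the path. This step's barrier reads 73.4 kcal/mol at B3LYP-D3(BJ)/def2-SVP and 70.7 kcal/mol at ωB97M-V/def2-TZVP, a move by -2.7 kcal/mol. Of its class 73 steps are computed alike: for them that move has a median of -2.7 kcal/mol, and eight of ten lie between -4.4 kcal/mol and -0.3 kcal/mol: this step lies inside that span. Add the class's median to a barrier at B3LYP-D3(BJ)/def2-SVP: in eight of ten or more of these steps the sum lay within 2.4 kcal/mol of the barrier at ωB97M-V/def2-TZVP; on a next step of the class allow for as much. With nothing added this step's barriers at B3LYP-D3(BJ)/def2-SVP and at ωB97M-V/def2-TZVP lie 2.7 kcal/mol apart; the class's median added gives a sum of 70.7 kcal/mol, 0.0 kcal/mol away: within the allowance. The 73 steps counted include this step.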